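`O=[N+]([O-])c1cccc([C:9](=[O:1])[CH2:4][B:3]2OCCCO2)c1`

The bonds to look for are B3-O1 and B3-C4, both labelled in the reaction as drawn: `O=[N+]([O-])c1cccc([C:9](=[O:1])[CH2:4][B:3]2OCCCO2)c1>>O=[N+]([O-])c1cccc([C:9]([O:1][B:3]2OCCCO2)=[CH2:4])c1`. The step drawn here, read from left to right, is a 1,3-shift of boron from carbon to oxygen in an alpha-boryl ketone.

On the left stands a ketone. Its carbonyl carbon C9 is double-bonded to O1 and carries two carbon partners: a benzene ring and the methylene carbon C4. The ring bears a nitro group meta to C9. C4 has two hydrogens and is bonded to C9 and to the boron atom B3. B3 belongs to a six-membered ring made up of boron, two oxygens and a chain of three carbons, and on this side its three partners are those two ring oxygens and C4. The chain from B3 to O1 runs through C4 and C9, and O1 has C9 as its one partner.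

On the right stands a boron enolate. B3-O1 is the new bond, and B3-C4 is gone. B3 now has three oxygens around it: the two of its ring and O1. C9-O1 drops to a single bond, and O1 links C9 to boron. C4-C9 rises to a double bond. C4 is now a methylene end with two hydrogens, and C9 is its one carbon partner. C9 is an alkene carbon with three partners: C4, O1 and the ring.

The geometries come from B3LYP-D3(BJ)/def2-SVP and stay the same at both levels; electronic energies in the gas phase are used throughout; a reaction energy is the difference between the reactant and the product, each at its lowest located minimum. This step's reaction energy reads -12.8 kcal/mol at M06-2X/def2-TZVP and -9.2 kcal/mol at ωB97M-V/def2-TZVP, a shift of +3.6 kcal/mol. Among the 88 steps counted for this class, the same change of level shifts the reaction energy by +3.2 kcal/mol in the median, by +2.5 kcal/mol to +3.7 kcal/mol in eight of ten; this step is among those counted and lies inside that span. With a further step of this class in hand, add 3.2 kcal/mol to the value at M06-2X/def2-TZVP, and the result estimates that step's reaction energy at ωB97M-V/def2-TZVP, with a margin of 0.7 kcal/mol, that span's farthest reach from its median; such a margin covers the move from one level to the other and says nothing of the error left at the second. Worked on this step, -12.8 kcal/mol plus 3.2 kcal/mol makes -9.6 kcal/mol, where ωB97M-V/def2-TZVP gives -9.2 kcal/mol; the two values lie 0.4 kcal/mol apart, inside the margin; the rule aside, 3.6 kcal/mol separates the value at M06-2X/def2-TZVP from the value at ωB97M-V/def2-TZVP.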